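One group is all that changes. In `FC(F)(F)C[C:9]#[CH:1]` the methylene on C9 carries a trifluoromethyl group, and in `FC[C:9]#[CH:1]` that methylene carries a fluorine atom. The other molecule is `C/[N+:4]([CH2-:6])=[CH:3]\[C:2](C)=O` in both members. I draw the trifluoromethyl member whole: `C/[N+:4]([CH2-:6])=[CH:3]\[C:2](C)=O.FC(F)(F)C[C:9]#[CH:1]>>C[N:4]1[CH2:6][CH:1]=[C:9](CC(F)(F)F)[C@H:3]1[C:2](C)=O`. I read off what must happen. Two bonds form, C3-C9 and C6-C1. C9 and C1 are the two carbons of the triple bond, C1 the terminal one, and C9-C1 ends up double in the drawing, while C3-N4 goes from double to single. C3 carries the acetyl group, and C6 is the methylene end on N4. The product holds a five-membered ring with the nitrogen in it.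

Now I place the change. C9 gains a bond. The methylene next to C9 gains none. The varied group sits on that methylene, one atom away from C9, and it gains no bond either.

So I have three questions. How high is the barrier in each member? What does each transition state look like? Where does each member end?

I take the energies now, and what follows is electronic energy at ωB97M-V/def2-TZVP on geometries from B3LYP-D3(BJ)/def2-SVP in the gas phase, with each barrier counted from the separated molecules, wherever nothing else is named. Going from the trifluoromethyl member to the fluoro member lowers the barrier in electronic energy above the separated molecules at ωB97M-V/def2-TZVP//B3LYP-D3(BJ)/def2-SVP in the gas phase by 1.7 kcal/mol, from 3.5 kcal/mol to 1.8 kcal/mol.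

On to the transition states. I look at the shape of each saddle point. The trifluoromethyl member has its acetyl carbonyl s-cis to the reacting C3-N4 double bond at its transition state, and the fluoro member has that carbonyl s-cis at its own.

Next the new bonds, one at a time. The methylene hangs on C9. The bond to ask about is C3-C9, then C6-C1. One definition comes in here: by bond order is meant the Wiberg bond order in the IAO basis, at B3LYP-D3(BJ)/def2-SVP. How far has C3-C9 come in each member, how far has C6-C1 come, and how evenly do the two move? The two members are about the same in the mean share of their change in bond order that the two forming bonds have made, the share of its change in bond order that C3-C9 has made, the share of its change in bond order that C6-C1 has made and the synchronicity, all at the transition state.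

Where on the path do the two saddle points stand? The transition state is early in both members.

I go on to the end of the step, the closed ring in each member. The reaction energy in electronic energy between the separate, relaxed molecules of the two sides at ωB97M-V/def2-TZVP//B3LYP-D3(BJ)/def2-SVP in the gas phase for the trifluoromethyl member, -77.5 kcal/mol, and that for the fluoro member, -77.5 kcal/mol, are about the same.

One look remains, at the two barriers once more. The barrier in electronic energy above the separated molecules at B3LYP-D3(BJ)/def2-SVP in the gas phase for the fluoro member, -1.3 kcal/mol, is lower than that for the trifluoromethyl member, 0.4 kcal/mol.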